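The ring compound `C[C:3]1=[N+:4]([O-:6])CCC1` has five ring atoms. C3 carries a methyl group and is doubly bonded to N4, N4 holds the formal positive charge and O6 the formal negative one, and the other three ring atoms are methylene carbons. Its partner `C[C:5]#[C:7]c1ccco1` is an alkyne with no hydrogen on either triply bonded carbon: C5 carries a methyl group and C7 a furan ring. The reaction as drawn is `C[C:3]1=[N+:4]([O-:6])CCC1.C[C:5]#[C:7]c1ccco1>>C[C@@:3]12CCC[N:4]1[O:6][C:7](c1ccco1)=[C:5]2C`.

As drawn, from left to right, this step is a 1,3-dipolar cycloaddition of a nitrone to an alkyne.

The labels fix the pairing: C3 meets C5, the carbon with the methyl group, and O6 meets C7, the carbon with the furan ring. Two bonds form, C3-C5 and O6-C7, and a new five-membered ring closes through C3, N4, O6, C7 and C5. In the drawn product that ring shares C3-N4 with the old ring, and C3-N4 drops to a single bond. C5-C7 is drawn as a double bond there, with the methyl group on C5 and the furan ring on C7. C3 now bears four different groups, and the drawn product has no formal charges. No atom is lost from either partner.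

The setting, unless another is named: electronic energy, B3LYP-D3(BJ)/def2-SVP, the gas phase, with a barrier measured from the complex of the two partners. The bond orders are of Wiberg's kind, in the IAO basis.

Attention goes to the gap between C3 and C5 and the gap between O6 and C7. In the calculation, at 2% of the stretch of the path in which the bonds change, the electronic energy at B3LYP-D3(BJ)/def2-SVP in the gas phase is 14.8 kcal/mol above the complex of the two partners, with C3-C5 at 2.72 Å (bond order 0.05), O6-C7 at 2.50 Å (0.06).

Where does the transition state lie? The transition state is reached at 43% of the stretch of the path in which the bonds change. How high does it stand? The climb comes out as a 23.6 kcal/mol barrier above the complex of the two partners, in electronic energy at B3LYP-D3(BJ)/def2-SVP in the gas phase, set beside a 25.0 kcal/mol barrier above the complex of the two partners, in electronic energy at ωB97M-V/def2-TZVP//B3LYP-D3(BJ)/def2-SVP in the gas phase. How far have the two forming bonds come at that point, counted as a pair? At the transition state the two forming bonds stand, on average, at 32% of their change in bond order; under 40% counts as early and over 60% as late, so it is early; the per cent of the stretch measures something else, the place on the way. The path has a single stage.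

Which distances do C3-C5 and O6-C7 reach where the stretch of bond change runs out? At 100% of the stretch of the path in which the bonds change, the electronic energy at B3LYP-D3(BJ)/def2-SVP in the gas phase is 16.1 kcal/mol below the complex of the two partners, with C3-C5 at 1.58 Å (bond order 0.94), O6-C7 at 1.43 Å (0.97). From the point at 100% of that stretch the energy has 13.4 kcal/mol yet to fall to the minimum at the product end of the path. The step has a reaction energy of -29.5 kcal/mol between the minima at the two ends of the path, in electronic energy at B3LYP-D3(BJ)/def2-SVP in the gas phase.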